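How do the bonds change in `C[C:8]#[N+:5][CH-:1]/[C:7](C)=[N:9]/c1cccc(C#N)c1>>C[c:8]1[n:5][cH:1][c:7](C)[n:9]1-c1cccc(C#N)c1`?

The step drawn here, read from left to right, is a ring closure of a C-imidoyl nitrile ylide to an imidazole.

One bond has to be made, C8-N9, and no bond is broken outright. Three bonds that are present from the start change their order. C8-N5 is a triple bond in the reactant and a double bond in the product, with the ring written in alternating single and double bonds. C7-N9 drops to a single bond. C1-C7, a single bond as drawn in the reactant, rises to a double bond.

Now let us read the reactant `C[C:8]#[N+:5][CH-:1]/[C:7](C)=[N:9]/c1cccc(C#N)c1` slowly, atom by atom. It is an open chain of five heavy atoms, in the order C8, N5, C1, C7, N9. C8 carries a methyl group and is triply bonded to N5, which bears the formal positive charge. Its neighbour C1 bears the formal negative charge and one hydrogen, and the two charges cancel, so the molecule is neutral overall. C7 carries another methyl group and is doubly bonded to N9. N9 carries a benzene ring, and that ring has a cyano group meta to the nitrogen. The benzene ring and its cyano group appear unchanged on both sides of the arrow. No atom is gained or lost and no hydrogen changes its place, so reactant and product are isomers. The two ends of the chain, C8 and N9, are the atoms that become bonded.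

What is new in the product `C[c:7]1[cH:1][n:5][c:8](C)[n:9]1-c1cccc(C#N)c1` is the five-membered ring closed by C8-N9, which carries no formal charge, and N9 now bears three single bonds.

Counted from the reactant at its lowest located minimum; in this class one molecule passes through the saddle point; all at B3LYP-D3(BJ)/def2-SVP, geometries and harmonic frequencies too, as an ideal gas at 298.15 K and 1 atm. A Gibbs free energy of activation adds to the electronic barrier the changes in zero-point energy, thermal enthalpy and, times minus the temperature, entropy. In electronic energy 1.7 kcal/mol, in free energy 2.4 kcal/mol: this reaction's correction comes to +0.7 kcal/mol. By itself the entropy term is +1.5 kcal/mol: on one molecule's way to the saddle point, translation and nearly all rotation stay as they were. 43 reactions counted for the class: a median correction of +0.7 kcal/mol, four in five between +0.2 kcal/mol and +1.1 kcal/mol; here it lies inside that range. Adding 0.7 kcal/mol to the electronic barrier of each of these reactions gave the one in free energy to within 0.5 kcal/mol in at least four cases in five: the margin to keep. Here: 1.7 kcal/mol plus 0.7 kcal/mol makes 2.4 kcal/mol, against 2.4 kcal/mol computed: 0.0 kcal/mol apart, inside the margin.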